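`C[CH:1]=[CH2:7].C=C(C)[CH:2](C)[CH3:9]`

The ring to watch has six atoms: C1, C7, H9, C9, C2 and H2. I read it the way I read any scheme, by asking what is bonded to what and what has to move. Here is the reaction with its labels: `C[CH:1]=[CH2:7].C=C(C)[CH:2](C)[CH3:9]>>C[CH2:1][CH3:7].C=C(C)[C:2](C)=[CH2:9]`. On the left is `[CH2:7]=[CH:1]C`, whose double bond joins C1 and C7. Beside that is `C=C(C)[CH:2](C)[CH3:9]`, where C2 carries H2, two methyl groups and a carbon of the existing double bond. C9 is one of those two methyl carbons, and H9 is one of its three hydrogens. C2 and C9 are neighbours, and so are C1 and C7, so the two hydrogens can close the ring between the two pairs of carbons.

Reading across the arrow, two bonds form, C1-H2 and C7-H9, and two break, C2-H2 and C9-H9. C2-C9 rises to a double bond, and C1-C7 drops to a single bond. The right side shows `CCC`, with no double bond left, and `C=C(C)C(=C)C`, with two. One partner gives up two hydrogens and the other takes them up.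

The drawing shows what must change, but it leaves several things open. Where on the path does the transition state lie? How high is it? Do the bonds change in one stage or in separate stages? And how do the changing bonds stand against each other at the top?

To answer those, the terms need pinning down. For what comes next, unless something else is named, an energy here is an electronic energy at B3LYP-D3(BJ)/def2-SVP in the gas phase, and a barrier is counted from the complex of the two partners. As for the bonds, charges are IAO charges and bond orders are Wiberg bond orders in the IAO basis.

Look at the gaps across the ring, from H2 to C1 and from H9 to C7, and at the bonds that hold those two hydrogens on their carbons. 3% into the stretch of the path in which the bonds change, the electronic energy at B3LYP-D3(BJ)/def2-SVP in the gas phase stands at 15.4 kcal/mol above the complex of the two partners; C1-H2 is 1.84 Å long (bond order 0.06), C7-H9 is 2.07 Å long (0.04), C2-H2 is 1.10 Å long (0.85), C9-H9 is 1.10 Å long (0.93).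

Now to the top of the path. The transition state lies at 57% of the stretch of the path in which the bonds change, and judged by how far the bond changes have come, the transition state is central. How high a climb is that? In the calculation the climb comes out as a barrier of 41.8 kcal/mol in electronic energy above the complex of the two partners at B3LYP-D3(BJ)/def2-SVP in the gas phase; right beside that comes a barrier of 51.5 kcal/mol in electronic energy above the complex of the two partners at ωB97M-V/def2-TZVP//B3LYP-D3(BJ)/def2-SVP in the gas phase.

The same four bonds are worth reading again at that top, one by one. 57% into the stretch of the path in which the bonds change, the electronic energy at B3LYP-D3(BJ)/def2-SVP in the gas phase stands at 41.8 kcal/mol above the complex of the two partners; C1-H2 is 1.29 Å long (bond order 0.55), C7-H9 is 1.52 Å long (0.35), C2-H2 is 1.47 Å long (0.36), C9-H9 is 1.27 Å long (0.61). Take the two bonds that form as a pair: at the transition state, C7-H9 is less advanced than C1-H2. Then take the pair that break: at the transition state, C9-H9 is less advanced than C2-H2. Now set one of each kind side by side, both of them bonds to H9: at the transition state, C9-H9 and C7-H9 are about equally far along.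

Next, the question of stages. Along the path the bonds change in one stage. Where does each bond pass its halfway mark? For the two that form, C1-H2 is half changed at 54% of the stretch of the path in which the bonds change, and C7-H9 is half changed at 62% of that stretch. For the two that break, C2-H2 is half changed at 53% of that stretch, and C9-H9 is half changed at 61% of that stretch.

The last place to look is the far reach of that stretch, with the same four bonds in view at C1, C7, C2 and C9. 98% into the stretch of the path in which the bonds change, the electronic energy at B3LYP-D3(BJ)/def2-SVP in the gas phase stands at 11.6 kcal/mol above the complex of the two partners; C1-H2 is 1.11 Å long (bond order 0.90), C7-H9 is 1.09 Å long (0.90), C2-H2 is 1.88 Å long (0.05), C9-H9 is 1.88 Å long (0.06). The point at 98% of that stretch is not the path's end: its energy stands 18.7 kcal/mol above the minimum at the product end of the path. The calculation gives a -7.1 kcal/mol reaction energy in electronic energy between the minima at the two ends of the path at B3LYP-D3(BJ)/def2-SVP in the gas phase.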